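`CO[C@:5]12[CH:10]=[CH:7][C@H:8]([O:11][C:2]1=O)[CH:4]=[C:6]2C(F)(F)F`

Start at the two bridgeheads. Both lactones have the carbonyl carbon C2 on bridgehead C5 and the ring oxygen O11 on bridgehead C8, and C2 and O11 are joined to each other, so these two atoms bridge a six-membered carbon ring. Next to C5 stands C6, which carries a trifluoromethyl group in both compounds. The one thing changed is the group on C5 itself: a methoxy group in `CO[C@@]12C=C[C@@H](C=C1C(F)(F)F)OC2=O` and a trifluoromethyl group in `O=C1O[C@@H]2C=C[C@@]1(C(F)(F)F)C(C(F)(F)F)=C2`. The step as drawn for the methoxy member is `CO[C@:5]12[CH:10]=[CH:7][C@H:8]([O:11][C:2]1=O)[CH:4]=[C:6]2C(F)(F)F>>CO[c:5]1[cH:10][cH:7][cH:8][cH:4][c:6]1C(F)(F)F.O=[C:2]=[O:11]`. C5-C2 breaks, C8-O11 breaks and carbon dioxide, `O=C=O`, leaves. The carbons C5, C10, C7, C8, C4 and C6 end up as a benzene ring, `COc1ccccc1C(F)(F)F` in the methoxy case and `FC(F)(F)c1ccccc1C(F)(F)F` in the other. So the changed group sits right on an atom that loses a bond.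

From these structures the forecaster reasoned that C5-C2 would lengthen first. The forecaster expected C5 to take on some cationic character, while the departing carbonyl fragment would carry negative charge. A methoxy oxygen on C5 should feed that carbon with its lone pair. The forecaster reasoned that the same lone pair would help spread charge into the ring taking shape. A trifluoromethyl group on C5 should pull density away from that carbon. The forecaster concluded that the methoxy member would have the lower barrier, and it guessed a size for the gap as well.

The level is ωB97M-V/def2-TZVP//B3LYP-D3(BJ)/def2-SVP in the gas phase and the energies are given in electronic energy, unless something else is named; a barrier is counted from the reactant at its lowest located minimum. The blind forecast that the methoxy member would have the lower barrier holds: the barrier in electronic energy above the reactant at its lowest located minimum at ωB97M-V/def2-TZVP//B3LYP-D3(BJ)/def2-SVP in the gas phase for the trifluoromethyl member, 20.0 kcal/mol, is higher than that for the methoxy member, 17.9 kcal/mol. Set side by side, the barrier in electronic energy above the reactant at its lowest located minimum at ωB97M-V/def2-TZVP//B3LYP-D3(BJ)/def2-SVP in the gas phase of the methoxy member lies 2.1 kcal/mol below that of the trifluoromethyl member. On the size of that difference, the blind forecast of 3.0 kcal/mol for the gap by which the methoxy member would lie below the other, both barriers taken in electronic energy above the reactant at its lowest located minimum at ωB97M-V/def2-TZVP//B3LYP-D3(BJ)/def2-SVP in the gas phase, came out 0.9 kcal/mol too large, which counts as a hit.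

What do the two saddle points look like? The group stands on C5. The next bond to ask about is C5-C2, and the calculation has 1.82 Å for C5-C2 and 1.84 Å for C8-O11 at the transition state of the methoxy member, beside 1.83 Å for C5-C2 and 1.88 Å for C8-O11 at the transition state of the trifluoromethyl member. By bond order is meant the Wiberg bond order in the IAO basis, at B3LYP-D3(BJ)/def2-SVP. The two members are about the same in the C5-C2 distance, the mean share of their change in bond order that the two breaking bonds have made and the synchronicity, all at the transition state.

The other breaking bond sits on C8, across the ring from the changed group. C8-O11 at the transition state of the trifluoromethyl member, 1.88 Å, is longer than that bond at the transition state of the methoxy member, 1.84 Å.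

Now to where the step ends, with the arene and carbon dioxide apart from each other. The reaction energy in electronic energy between the separate, relaxed molecules of the two sides at ωB97M-V/def2-TZVP//B3LYP-D3(BJ)/def2-SVP in the gas phase for the methoxy member, -50.9 kcal/mol, is lower than that for the trifluoromethyl member, -47.0 kcal/mol.

Back to the barriers for one further pair of values: the barrier in electronic energy above the reactant at its lowest located minimum at B3LYP-D3(BJ)/def2-SVP in the gas phase for the methoxy member, 12.8 kcal/mol, is lower than that for the trifluoromethyl member, 15.0 kcal/mol.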